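What barrier does the step `C/[N+:2]([O-:5])=[CH:1]/C#N.FC(F)(F)[C:7]#[N:6]>>C[N:2]1[O:5][C:7](C(F)(F)F)=[N:6][C@H:1]1C#N` have, given that C1-N6 and O5-C7 have to be made?

The step drawn here, read from left to right, is a 1,3-dipolar cycloaddition of a nitrone to a nitrile.

Two bonds form. C1-N6 joins the carbon of the nitrone to the nitrogen of the nitrile, and O5-C7 joins the oxygen of the nitrone to the carbon of the nitrile. No bond breaks outright. C1-N2, drawn as a double bond in the nitrone, drops to a single bond. N6-C7, drawn as a triple bond in the nitrile, is drawn as a double bond in the product.

In the nitrone, N2 bears a methyl group and carries the formal positive charge. It is bonded to O5, which carries the formal negative charge. C1 bears one hydrogen and a cyano group. The triple bond of that cyano group is drawn on both sides of the arrow, and the triple bond that reacts belongs to the nitrile partner. In that partner, C7 bears a trifluoromethyl group and N6 is the terminal atom, bonded to C7 alone.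

The product has a new ring of five atoms, made up of two carbons, two nitrogens and one oxygen. Both formal charges are gone. C1 now bears its hydrogen, its cyano group and two ring nitrogens, and it is drawn with a defined configuration. C7 bears the trifluoromethyl group and holds the one double bond of the ring.

The geometries come from B3LYP-D3(BJ)/def2-SVP; the barriers, electronic energies in the gas phase, count from the separated molecules. Between B3LYP/def2-SVP and B3LYP-D3(BJ)/def2-SVP this step's barrier moves by -5.7 kcal/mol: from 15.1 kcal/mol to 9.4 kcal/mol. That move has a median of -6.4 kcal/mol in its class (49 steps computed alike) and runs from -7.1 kcal/mol to -5.6 kcal/mol in eight of ten: this step lies inside that span. The barrier at B3LYP/def2-SVP with the class's median added came within 0.8 kcal/mol of the barrier at B3LYP-D3(BJ)/def2-SVP in eight of ten or more of these steps: allow for as much on a next step of the class. This step's own sum, 8.7 kcal/mol, misses its barrier at B3LYP-D3(BJ)/def2-SVP by 0.7 kcal/mol: within the allowance; taken as it is, the barrier at B3LYP/def2-SVP misses that at B3LYP-D3(BJ)/def2-SVP by 5.7 kcal/mol; this step is itself among the 49 steps counted.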